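Question: for the rearrangement `CC(C)O[C:9]([CH2:6][CH2:2][CH:4]=[CH2:5])=[CH2:7]>>CC(C)O[C:9](=[CH2:6])[CH2:7][CH2:5][CH:4]=[CH2:2]`, passing through a boat-shaped ring of six reacting atoms, how high is the barrier, how long are the two changing sigma bonds at the saddle point, and where on the path does the saddle point lie?

The forecaster thought at once of a Cope rearrangement that gives back the same molecule. The drawn structures show what that means. The reactant `C=CCCC(=C)OC(C)C` and the product `C=CCCC(=C)OC(C)C` have the same constitution, and only the labels tell them apart. The ring of reacting atoms runs C7, C9, C6, C2, C4, C5. C5-C7 forms. C2-C6 breaks. C4-C2 rises to a double bond and C6-C9 rises to a double bond, while C5-C4 drops to a single bond and C9-C7 drops to a single bond. The isopropoxy group stands on C9, the middle atom of the three-carbon unit C7, C9, C6. C9 is an end of neither sigma bond that changes.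

From that placement the forecaster reasoned toward symmetry. It reasoned that a mirror plane through C9 and C4 would carry C6 onto C7 and C2 onto C5. The two partial bonds should then have one and the same length, and the forecaster concluded that the transition state would be central.

For the energy, the forecaster argued from the boat shape. It thought that the two three-carbon units would lie eclipsed over one another, and it expected an antibonding interaction between C9 and C4. The boat barrier should therefore stand above that of a chair, and the forecaster expected the partial bonds to be somewhat longer than in a chair. The alkoxy group on the middle carbon was thought to stabilise diyl-like character in the ring of reacting atoms. The forecaster expected this to bring the barrier below that of the bare hydrocarbon boat, and it expected the partial bonds to be pulled a little tighter. Its guesses for barrier and lengths would follow from these two corrections, one length serving for both bonds.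

Now to the optimised structures, geometry ahead of energy. The breaking bond starts with C2-C6 at 1.54 Å at the reactant end of the path, and the forming bond ends with C5-C7 at 1.54 Å at the product end of the path. At the saddle point the new bond appears with C5-C7 at 2.12 Å at the transition state. The forecast of 2.08 Å for C5-C7 came out 0.04 Å too short, which counts as a hit. The bond being given up is found with C2-C6 at 2.16 Å. On this second distance, the forecast of 2.08 Å for C2-C6 came out 0.08 Å too short, which counts as a hit. Side by side, C2-C6 at the transition state, 2.16 Å, is longer than C5-C7, 2.12 Å.

How far have the bonds come in electronic terms? A word on definitions: the charges are IAO charges and the bond orders are of Wiberg's kind, in the IAO basis, at B3LYP-D3(BJ)/def2-SVP. The two sigma bonds show a C5-C7 bond order of 0.47 at the transition state and a C2-C6 bond order of 0.43. Around the ring, the bonds on their way to double bonds have a C4-C2 bond order of 1.47 and a C6-C9 bond order of 1.40. The former double bonds have a C5-C4 bond order of 1.43 and a C9-C7 bond order of 1.37. Expressed as progress, C5-C7 stands at 47% of its change in bond order, and C2-C6 stands at 56% of its change in bond order. The two forming and breaking bonds have made 52% of their change in bond order on average. The six changes yield a synchronicity of 0.92 at the transition state, and the path has a single stage. As to the place of the saddle point on the path, the blind forecast that the transition state would be central holds: this is a central transition state.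

The charges on the four ends of the sigma bonds can be followed as well. C7 carries a charge of -0.42 e on C7 at the reactant end of the path and a charge of -0.32 e on C7 at the transition state. C5 goes from a charge of -0.31 e on C5 at the reactant end of the path to a charge of -0.26 e on C5 at the transition state. C6 has a charge of -0.24 e on C6 at the reactant end of the path and a charge of -0.30 e on C6 at the transition state. C2 has a charge of -0.23 e on C2 at the reactant end of the path and a charge of -0.25 e on C2 at the transition state.

What remains is the energy. For everything that follows, the level is ωB97X-D/def2-SVP//B3LYP-D3(BJ)/def2-SVP in the gas phase and the energies are given in electronic energy, unless something else is named; a barrier is counted from the minimum at the reactant end of the path. The two end points, alike in constitution, are separate minima, and the calculation finds a reaction energy of 2.9 kcal/mol in electronic energy between the minima at the two ends of the path at ωB97X-D/def2-SVP//B3LYP-D3(BJ)/def2-SVP in the gas phase. The climb to the boat saddle point comes out as a 46.8 kcal/mol barrier in electronic energy above the minimum at the reactant end of the path at ωB97X-D/def2-SVP//B3LYP-D3(BJ)/def2-SVP in the gas phase. The blind forecast of 41.0 kcal/mol for the barrier in electronic energy above the minimum at the reactant end of the path at ωB97X-D/def2-SVP//B3LYP-D3(BJ)/def2-SVP in the gas phase came out 5.8 kcal/mol too low.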